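What can be read off the drawing before any number is asked for? The starting ether `Fc1cc(F)cc([C:1]([CH2:8][O:5][CH:7]=[CH2:2])=[CH2:9])c1` carries a difluorophenyl ring on C1, the middle carbon of the allyl part. C1 is joined to the methylene end C9 by a double bond and to the methylene C8, which is bonded to O5. Beyond O5 sits an unsubstituted vinyl group, C7 and C2. The product `Fc1cc(F)cc([C:1](=[CH2:8])[CH2:9][CH2:2][CH:7]=[O:5])c1` is an aldehyde.

Which bonds must change? C2-C9 forms. O5-C8 breaks. C7-O5 rises to a double bond, and so does C8-C1. C2-C7 drops to a single bond, and C1-C9 drops to a single bond as well. The reacting atoms form a ring of six atoms at the transition state. Here is the fork: both paths change these same bonds and lead to the same aldehyde, and they go by the names of the ring's shape, chair and boat.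

What would one say from the structures alone? The forecaster reasoned that the aryl group on the middle allyl carbon would point outward in a chair, where the two fragments should be staggered. In a boat it expected eclipsing across the ring, and it thought that the aryl ring would come closer to the hydrogen on C7 and to the oxygen lone pairs. The forecaster expected that the chair path would have the lower barrier. The gap should, in the forecaster's view, be that of a plain allyl vinyl ether with an extra penalty on the boat from the aryl group.

To test this, a convention for the energies has to be fixed: the level is ωB97M-V/def2-TZVP//B3LYP-D3(BJ)/def2-SVP in the gas phase and the energies are given in electronic energy, unless something else is named; a barrier is counted from the reactant at its lowest located minimum. On the question of which barrier lies where, the blind forecast that the chair path would have the lower barrier holds: the barrier in electronic energy above the reactant at its lowest located minimum at ωB97M-V/def2-TZVP//B3LYP-D3(BJ)/def2-SVP in the gas phase on the boat path, 35.5 kcal/mol, is higher than that on the chair path, 32.0 kcal/mol. The blind forecast of 6.0 kcal/mol for the gap by which the chair path would lie below the other, both barriers taken in electronic energy above the reactant at its lowest located minimum at ωB97M-V/def2-TZVP//B3LYP-D3(BJ)/def2-SVP in the gas phase, came out 2.5 kcal/mol too large.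

How do the two compare directly? In the calculation, the barrier in electronic energy above the reactant at its lowest located minimum at ωB97M-V/def2-TZVP//B3LYP-D3(BJ)/def2-SVP in the gas phase of the boat path lies 3.5 kcal/mol above that of the chair path. Of the verdict it can be said that the chair path is favoured over the boat path, of the paths computed. Does the product side tell the paths apart? The computed result is that the reaction energy in electronic energy between the separate, relaxed molecules of the two sides at ωB97M-V/def2-TZVP//B3LYP-D3(BJ)/def2-SVP in the gas phase on the chair path, -18.5 kcal/mol, and that on the boat path, -18.5 kcal/mol, are about the same.

What then sets the two saddle points apart? A measure of bond change is needed, and the bond orders are of Wiberg's kind, in the IAO basis, at B3LYP-D3(BJ)/def2-SVP. Concerning the place of each saddle point along its path, the transition state is central in both paths. For the progress of the two bonds that form and break, the two paths are about the same in the mean share of their change in bond order that the two forming and breaking bonds have made, the share of its change in bond order that C2-C9 has made and the share of its change in bond order that O5-C8 has made, all at the transition state. How evenly do the six bonds change? Here the synchronicity at the chair transition state, 0.83, is larger than that at the boat transition state, 0.75. Within the boat, at the boat transition state, O5-C8 is further along than C2-C9.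

What remains to be asked is what the level of the geometries says of the two barriers: the barrier in electronic energy above the reactant at its lowest located minimum at B3LYP-D3(BJ)/def2-SVP in the gas phase on the chair path, 27.9 kcal/mol, is lower than that on the boat path, 30.6 kcal/mol.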